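`C/[CH:6]=[CH:9]/[CH2:3][SiH2:5]c1ccc([N+](=O)[O-])cc1`

At the reactant end of the path, Si5 is bonded to the methylene carbon C3, and it also carries two hydrogens and a benzene ring with a nitro group para to silicon. C3 is joined to C9, C9 is double-bonded to C6, and C6 bears a methyl group. The step as drawn is `C/[CH:6]=[CH:9]/[CH2:3][SiH2:5]c1ccc([N+](=O)[O-])cc1>>C[C@H:6]([CH:9]=[CH2:3])[SiH2:5]c1ccc([N+](=O)[O-])cc1`.

The step drawn here, read from left to right, is a 1,3-silyl shift of an allylsilane.

Reading the two sides against each other, Si5 moves from one end of the three-carbon chain C3, C9, C6 to the other end. Si5-C6 forms and Si5-C3 breaks. C9-C6 drops to a single bond, and C3-C9 rises to a double bond. On the right-hand side C6 bears Si5, the methyl group, a hydrogen and the vinyl group made of C9 and C3, and it is a stereocentre. In both structures Si5 keeps its two hydrogens and its ring, and the nitro group is drawn alike. No atom is gained or lost, so the two sides are isomers.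

For all the energies that come next, unless something else is named, an energy here is an electronic energy at B3LYP-D3(BJ)/def2-SVP in the gas phase, and a barrier is counted from the minimum at the reactant end of the path. Likewise, the bond orders are of Wiberg's kind, in the IAO basis. Along the path the atom to watch is Si5, with its bonds to C3 and C6. In the calculation, at 26% of the stretch of the path in which the bonds change the electronic energy at B3LYP-D3(BJ)/def2-SVP in the gas phase is 38.2 kcal/mol above the minimum at the reactant end of the path, with Si5-C6 at 2.53 Å (bond order 0.09), Si5-C3 at 2.03 Å (0.64).

Where does the transition state lie? The transition state lies at 53% of the stretch of the path in which the bonds change. Judged by how far the bond changes have come, the transition state is central. The path runs in one stage.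

What do Si5-C3 and Si5-C6 look like at that saddle point? On the computed path, at 53% of the stretch of the path in which the bonds change the electronic energy at B3LYP-D3(BJ)/def2-SVP in the gas phase is 48.1 kcal/mol above the minimum at the reactant end of the path, with Si5-C6 at 2.28 Å (bond order 0.29), Si5-C3 at 2.33 Å (0.27).

How high is the climb to the transition state? The climb to it is a 48.1 kcal/mol barrier in electronic energy above the minimum at the reactant end of the path at B3LYP-D3(BJ)/def2-SVP in the gas phase. Beside that barrier stands a 45.4 kcal/mol barrier in electronic energy above the minimum at the reactant end of the path at ωB97M-V/def2-TZVP//B3LYP-D3(BJ)/def2-SVP in the gas phase.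

On the far side of the saddle point the atoms to look at are Si5, C6 and C3 once more. How do Si5-C6 and Si5-C3 stand near the close of the stretch in which the bonds change, and how high is the energy there? Once more in the calculation, at 99% of the stretch of the path in which the bonds change the electronic energy at B3LYP-D3(BJ)/def2-SVP in the gas phase is 25.0 kcal/mol above the minimum at the reactant end of the path, with Si5-C6 at 1.96 Å (bond order 0.79), Si5-C3 at 2.84 Å (0.05). At 99% of that stretch the path is not yet at its end: the energy there lies 21.6 kcal/mol above the minimum at the product end of the path. The calculation gives a reaction energy in electronic energy between the minima at the two ends of the path at B3LYP-D3(BJ)/def2-SVP in the gas phase that comes to 3.4 kcal/mol.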